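Start with me from the reactant as it is drawn. The reactant is `C([O:4][CH2:3]/[CH:5]=[CH:2]\[NH2:8])[CH:1]=[CH2:11]`. You see an ether oxygen, O4, with a methylene carbon on each side. One of them is C3. C3 is bonded to C5, C5 is joined to C2 by a double bond, and C2 carries the amino group with N8 and H8. The other methylene carbon is unlabelled and carries the vinyl group made of C1 and C11.

What has to happen to reach `[H]/[N:8]=[CH:2]/[CH:5]=[CH2:3]` and `C1[O:4][CH:1]1[CH3:11]`? Read the bonds one by one. H8-N8 breaks and C11-H8 forms, so the hydrogen passes from nitrogen to the terminal carbon of the vinyl group. O4-C3 breaks and C1-O4 forms, so the oxygen leaves the chain that bears nitrogen and closes a three-membered ring with C1 and the unlabelled methylene carbon. In the nitrogen fragment C2-N8 rises to a double bond, C2-C5 drops to a single bond and C5-C3 rises to a double bond. On the other side C1-C11 drops to a single bond. At the saddle point the reacting atoms form a ring of eight atoms.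

The saddle point and the minima on both sides were optimised at B3LYP-D3(BJ)/def2-SVP. How high is the barrier, and how does the number move when another level is applied to these geometries? One convention comes before that: unless something else is named, an energy here is an electronic energy at B3LYP-D3(BJ)/def2-SVP in the gas phase, and a barrier is counted from the minimum at the reactant end of the path.

At the geometry's own level the calculation gives a barrier in electronic energy above the minimum at the reactant end of the path at B3LYP-D3(BJ)/def2-SVP in the gas phase that comes to 61.0 kcal/mol. The products lie at a 19.9 kcal/mol reaction energy in electronic energy between the minima at the two ends of the path at B3LYP-D3(BJ)/def2-SVP in the gas phase.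

What does the second level give on the same geometries? The calculation then gives a barrier in electronic energy above the minimum at the reactant end of the path at B3LYP/def2-SVP//B3LYP-D3(BJ)/def2-SVP in the gas phase that comes to 61.3 kcal/mol, beside a 16.9 kcal/mol reaction energy in electronic energy between the minima at the two ends of the path at B3LYP/def2-SVP//B3LYP-D3(BJ)/def2-SVP in the gas phase. Set against the geometry's own level, in electronic energy in the gas phase, the change from B3LYP-D3(BJ)/def2-SVP to B3LYP/def2-SVP//B3LYP-D3(BJ)/def2-SVP moves the barrier, counted from the minimum at the reactant end of the path, by 0.3 kcal/mol, which counts as about the same.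

And the third level? Here the calculation gives a barrier in electronic energy above the minimum at the reactant end of the path at M06-2X/def2-TZVP//B3LYP-D3(BJ)/def2-SVP in the gas phase that comes to 70.9 kcal/mol, beside a 20.1 kcal/mol reaction energy in electronic energy between the minima at the two ends of the path at M06-2X/def2-TZVP//B3LYP-D3(BJ)/def2-SVP in the gas phase. Set against the geometry's own level once again, in electronic energy in the gas phase, the change from B3LYP-D3(BJ)/def2-SVP to M06-2X/def2-TZVP//B3LYP-D3(BJ)/def2-SVP raises the barrier, counted from the minimum at the reactant end of the path, by 10.0 kcal/mol.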